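The first look goes to the drawing: `C[Si](C)(C)[N:1]=[N+:3]=[N-:4].COCC[C:7]#[CH:9]>>COCC[c:7]1[n:1]([Si](C)(C)C)[n:3][n:4][cH:9]1`. The forecaster reasoned that this alkyne would be essentially unactivated. The step drawn here, read from left to right, is a 1,3-dipolar cycloaddition of an azide to an alkyne. Partner A is `C[Si](C)(C)[N:1]=[N+:3]=[N-:4]`, which bears N1, N3 and N4, and partner B is `[CH:9]#[C:7]CCOC`, which bears C7 and C9.

I read the atoms and commit to them. N1 carries the silyl group. N3 stands in the middle of the azide, and N4 is its free end. C7 carries the methoxyethyl chain, and C9 carries a hydrogen. Two bonds form: N1-C7 and N4-C9. So a ring of five atoms closes, with N1, N3, N4, C9 and C7 as its members.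

Now the reasoning from the structures alone. The forecaster argued that the chain should neither lower the alkyne orbitals much nor polarize them strongly. It reasoned that two saturated carbons would insulate the triple bond from the chain. The silyl group was thought to make N1 more nucleophilic. The forecaster expected the substituted carbon C7 to be the harder target for N1, and it expected the terminal carbon C9 to be easier for N4. So N4-C9 should be clearly shorter than N1-C7 at the transition state. With no strong push-pull pairing, the difference between the two lengths should stay small. Both lengths should fall in the usual range for forming nitrogen-carbon bonds.

The barrier comes next in that line of thought. The forecaster reasoned that bending the linear azide and the alkyne would cost energy. It also reasoned that the orbital gap between the partners would stay large. The silyl group should help only slightly. Its size near the substituted carbon should add a further cost. The last judgement concerned the look of the transition state. The forecaster concluded that it should be early because the bonds and the bending would be only partial there and the overall reaction should release much energy.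

I leave the expectations now and open the calculation. There is a real saddle point to inspect: the calculation locates one with a single imaginary frequency of 485i cm-1. I start on the silyl side. The optimised structure has N1-C7 at 2.20 Å at the transition state. The forecast of 2.30 Å for N1-C7 was 0.10 Å too long, which counts as a hit.

I move to the terminal end of the alkyne. Here the saddle point shows N4-C9 at 2.08 Å. The forecast of 2.12 Å for N4-C9 was 0.04 Å too long, which counts as a hit. For scale, the path ends with N1-C7 at 1.37 Å at the product end of the path and N4-C9 at 1.36 Å.

How far have the bonds come? By bond order is meant the Wiberg bond order in the IAO basis, by charge the IAO charge, at B3LYP-D3(BJ)/def2-SVP. At the saddle point I read an N1-C7 bond order of 0.29 at the transition state and an N4-C9 bond order of 0.36. Inside the partners I read an N1-N3 bond order of 1.49, an N3-N4 bond order of 2.08 and a C7-C9 bond order of 2.50. N1-C7 stands at 23% of its change in bond order, and N4-C9 stands at 26% of its change in bond order. The two forming bonds have made 25% of their change in bond order on average. The blind forecast that the transition state would be early holds: the transition state is early.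

Does charge pass between the partners? The saddle point carries a net charge of -0.01 e on partner A at the transition state and a net charge of 0.01 e on partner B at the transition state.

Now I turn to energies. Unless the sentence names something else, read every energy as electronic energy at M06-2X/def2-TZVP on geometries from B3LYP-D3(BJ)/def2-SVP in the gas phase and every barrier as measured from the separated molecules. The orbitals of the separate partners come up again here: the gap from the HOMO of partner B to the LUMO of partner A at B3LYP-D3(BJ)/def2-SVP, 7.0 eV, is smaller than the gap from the HOMO of partner A to the LUMO of partner B at B3LYP-D3(BJ)/def2-SVP, 8.1 eV. Next I split the climb into its parts. The electronic distortion energy of partner A at B3LYP-D3(BJ)/def2-SVP in the gas phase, 22.6 kcal/mol, is larger than that of partner B, 11.2 kcal/mol. The 22.6 kcal/mol of electronic energy to distort partner A, the 11.2 kcal/mol of electronic energy to distort partner B and the electronic interaction energy of -17.4 kcal/mol between them add up to the barrier of 16.4 kcal/mol in electronic energy above the separated molecules at B3LYP-D3(BJ)/def2-SVP in the gas phase.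

I note where the step ends: the calculation arrives at a reaction energy that comes to -64.0 kcal/mol between the separate, relaxed molecules of the two sides, in electronic energy at M06-2X/def2-TZVP//B3LYP-D3(BJ)/def2-SVP in the gas phase.

One question remains: how high is the climb, level by level? Keeping the structures of the saddle point and of the minima on both sides as B3LYP-D3(BJ)/def2-SVP gave them, the barrier in electronic energy above the separated molecules in the gas phase is 16.4 kcal/mol at B3LYP-D3(BJ)/def2-SVP, 20.8 kcal/mol at PBE0-D3(BJ)/def2-TZVP, 23.2 kcal/mol at ωB97M-V/def2-TZVP, 20.5 kcal/mol at ωB97X-D/def2-SVP and 25.8 kcal/mol at M06-2X/def2-TZVP. The blind forecast of 27.0 kcal/mol for the barrier in electronic energy above the separated molecules at M06-2X/def2-TZVP//B3LYP-D3(BJ)/def2-SVP in the gas phase was 1.2 kcal/mol too high, which counts as a hit.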